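The trifluoromethyl reaction as drawn is `C[C:9]#[N+:6][CH2-:2].C/[CH:3]=[CH:7]\C(F)(F)F>>C[C:9]1=[N:6][CH2:2][C@H:7](C(F)(F)F)[C@@H:3]1C`. The first partner, `[CH2-:2][N+:6]#[C:9]C`, has a methyl group on C9 and a methylene end at C2, with N6 between them. The second partner, `C/[CH:3]=[CH:7]\C(F)(F)F`, is an alkene with a methyl group on C3 and a trifluoromethyl group on C7. C9-C3 forms and C2-C7 forms. The product `CC1=NC[C@H](C(F)(F)F)[C@@H]1C` holds a five-membered ring with one double bond between carbon and nitrogen.

The cyanomethyl member keeps the first partner and takes `C/[CH:3]=[CH:7]\CC#N` as its alkene. The one change is the group on C7, and C7 gains a bond in this step, so the varied group stands directly on a reacting atom. In the trifluoromethyl member, the carbon that bears the three fluorines is bonded to C7. In the cyanomethyl member, a methylene carbon stands between C7 and the cyano group.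

The forecaster reasoned that C2 would carry the charge and a high-lying filled orbital. It reasoned that such a dipole would react best with an alkene with a lowered empty orbital. The forecaster thought that the cyano group would act only inductively through a saturated carbon. The three fluorines should exert a stronger pull located at the reacting atom. That pull should lower the empty orbital of the alkene, and the forecaster also took it, probably mistakenly, to make C7 the more electrophilic end, though a trifluoromethyl group usually makes the far carbon, here C3, the more electrophilic one. The forecaster expected the trifluoromethyl member to have the lower barrier, and it guessed how wide the gap would be.

Energies are given in electronic energy at ωB97M-V/def2-TZVP//B3LYP-D3(BJ)/def2-SVP in the gas phase and a barrier is counted from the separated molecules, unless something else is named. The blind forecast that the trifluoromethyl member would have the lower barrier holds: the barrier in electronic energy above the separated molecules at ωB97M-V/def2-TZVP//B3LYP-D3(BJ)/def2-SVP in the gas phase for the trifluoromethyl member, 2.1 kcal/mol, is lower than that for the cyanomethyl member, 5.2 kcal/mol. On the width of the gap, the blind forecast of 2.0 kcal/mol for the gap by which the trifluoromethyl member would lie below the other, both barriers taken in electronic energy above the separated molecules at ωB97M-V/def2-TZVP//B3LYP-D3(BJ)/def2-SVP in the gas phase, came out 1.1 kcal/mol too small, which counts as a hit. Side by side, the barrier in electronic energy above the separated molecules at ωB97M-V/def2-TZVP//B3LYP-D3(BJ)/def2-SVP in the gas phase of the cyanomethyl member lies 3.1 kcal/mol above that of the trifluoromethyl member.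

What do the two transition states look like? The bond orders are of Wiberg's kind, in the IAO basis and the charges are IAO charges, at B3LYP-D3(BJ)/def2-SVP. As for the place of the saddle point on the path, the transition state is early in both members. The varied group stands on C7. The bond to ask about next is C2-C7, and beside it C9-C3. For these two bonds and the two ends of the first partner, the two members are about the same in the share of its change in bond order that C9-C3 has made, the share of its change in bond order that C2-C7 has made, the charge on C9 and the charge on C2, all at the transition state. Within the cyanomethyl member, at the transition state of the cyanomethyl member, C9-C3 and C2-C7 are about equally far along.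

The alkene carbons remain. At the atom that bears the varied group, the charge on C7 at the transition state of the cyanomethyl member, -0.20 e, is more positive than that at the transition state of the trifluoromethyl member, -0.27 e. At the alkene carbon that bears the methyl group, the charge on C3 at the transition state of the cyanomethyl member, -0.13 e, is more negative than that at the transition state of the trifluoromethyl member, -0.10 e.

Each member's step ends in its ring product, and for these two products the reaction energy in electronic energy between the separate, relaxed molecules of the two sides at ωB97M-V/def2-TZVP//B3LYP-D3(BJ)/def2-SVP in the gas phase for the cyanomethyl member, -78.9 kcal/mol, is higher than that for the trifluoromethyl member, -80.0 kcal/mol. Returning to the barriers, the barrier in electronic energy above the separated molecules at B3LYP-D3(BJ)/def2-SVP in the gas phase for the trifluoromethyl member, -1.4 kcal/mol, is lower than that for the cyanomethyl member, 2.0 kcal/mol.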